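`FC(F)(F)[C:6]1=[C:2](C(F)(F)F)[C@:7]2(c3ccc(Br)cc3)O[C@H:8]1[CH:1]=[CH:9]2`

The bonds that have to break are C7-C9 and C8-C1, in the reaction `FC(F)(F)[C:6]1=[C:2](C(F)(F)F)[C@:7]2(c3ccc(Br)cc3)O[C@H:8]1[CH:1]=[CH:9]2>>FC(F)(F)[c:6]1[c:2](C(F)(F)F)[c:7](-c2ccc(Br)cc2)o[cH:8]1.[CH:9]#[CH:1]`. The step drawn here, read from left to right, is a retro-Diels-Alder loss of an alkyne from a 7-oxanorbornadiene to a furan. The molecule on the left, `FC(F)(F)[C:6]1=[C:2](C(F)(F)F)[C@@:7]2(c3ccc(Br)cc3)[CH:9]=[CH:1][C@@H:8]1O2`, is a bicycle with C7 and C8 as its bridgehead carbons. Three bridges join these two atoms: a single oxygen atom, the two-carbon unit of C2 and C6, and the two-carbon unit of C1 and C9. Each of the two carbon bridges holds one double bond as drawn. The six carbons C7, C2, C6, C8, C1 and C9 make up a six-membered ring, and the oxygen bridge closes two five-membered rings, one through C2 and C6 and the other through C1 and C9.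

The two bridgeheads carry different groups. C7 bears a para-bromophenyl group and no hydrogen, whereas C8 bears one hydrogen. C2 and C6 each bear a trifluoromethyl group, and these two groups stand on neighbouring carbons of the same bridge, with C2 next to C7 and C6 next to C8. C1 and C9 each bear one hydrogen and nothing else, C1 being bonded to C8 and C9 to C7.

Cutting C7-C9 and C8-C1 removes the unit of C1 and C9 from the bicycle. That unit leaves as `[CH:9]#[CH:1]`, acetylene, and C1-C9 rises to a triple bond. The five atoms left behind are the oxygen, C7, C2, C6 and C8, and they form the ring of the furan `FC(F)(F)[c:6]1[cH:8]o[c:7](-c2ccc(Br)cc2)[c:2]1C(F)(F)F`. In this ring the oxygen keeps its two carbon neighbours, C7 and C8. C7-C2 rises to a double bond, C6-C8 rises to a double bond, and C2-C6 drops to a single bond. Each pair of atoms joined in the two products is already joined in the bicycle, so the drawn change adds no new connection. The furan carries the para-bromophenyl group on C7, next to the oxygen, trifluoromethyl groups on C2 and C6, and the hydrogen on C8, on the other side of the oxygen.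

How far a bond has come means the share that it has made of its change in Wiberg bond order between the path's two ends; energies are electronic, at B3LYP-D3(BJ)/def2-SVP, in the gas phase, counted from the minimum at the reactant end of the path. The barrier comes to 33.9 kcal/mol, the reaction energy to +6.2 kcal/mol. At the saddle point C7-C9 measures 2.20 Å (bond order 0.36) and C8-C1 measures 2.06 Å (bond order 0.44). At the saddle point the two breaking bonds have come 59% of their way on the mean; its class, 90 steps computed alike, has a median of 60%, with eight of ten from 59% to 62%: this step lies at the lower edge of that span, within a point of its end. Up to a reaction energy of +11.2 kcal/mol, their median, these steps make up the less uphill half, with saddle points at a median of 60%; the other half at 61%: within a point of each other: in this class the two halves do not part; this step is of the less uphill half. Three classes, computed alike and ordered by their median reaction energies, each with that median and, behind it, the median of how far the bonds have come at its saddle points: 120 steps of the kind an epoxidation of an alkene by a peracid (the Prilezhaev reaction): -52.6 kcal/mol, 28%; 299 steps of the kind a 1,3-dipolar cycloaddition of a sulfine (a thiocarbonyl oxide) to an alkene: -30.6 kcal/mol, 37%; this step's own class, 90 steps: +11.2 kcal/mol, 60%. In this step's class the bonds have come within 2 points of the class's median in eight of ten or more of the steps: so much to allow for on a next step of the class. At the more reliable ωB97M-V/def2-TZVP the median reaction energy for the 1,3-dipolar cycloaddition of a sulfine to an alkene would be about -27 kcal/mol in place of -30.6 kcal/mol.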